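Exam question: follow the step `N#CC[N+:2]([B-:4](Cl)(Cl)[CH2:9][CH:5]=[CH2:1])=[CH2:8]>>N#CC[N:2]([B:4](Cl)Cl)[CH2:8][CH2:1][CH:5]=[CH2:9]` from the reactant end of its path to the product end, and give its barrier.

The ring in which the bonds change has six atoms: C1, C5, C9, B4, N2 and C8, and it is closed by the new bond C1-C8. The step drawn here, read from left to right, is a transfer of the allyl group from boron to the imine carbon within the adduct of an allylborane with an imine, over a ring of six, giving an aminoborane. In the reactant, B4 bears two chlorine atoms, a formal negative charge and the allyl group, bonded through C9. N2 bears a formal positive charge, the cyanomethyl group and a double bond to C8. C1 is the free methylene end of the allyl group, with its double bond to C5, and C8 is the methylene end of the carbon-nitrogen double bond. The cyano group stands outside the ring and is drawn alike on both sides.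

Reading the two sides against each other, C1-C8 forms and C9-B4 breaks. C1-C5 drops to a single bond, C5-C9 rises to a double bond, and N2-C8 drops to a single bond. The product is drawn with no formal charges, and the allyl group is now bonded to C8 through C1, with its double bond between C5 and C9. In the calculation, the ring is a chair at the transition state.

For the energies, the level is B3LYP-D3(BJ)/def2-SVP in the gas phase, the energies are given in electronic energy and a barrier is counted from the minimum at the reactant end of the path, unless something else is named. For the bonds, charges are IAO charges and bond orders are Wiberg bond orders in the IAO basis.

The atoms to watch are C1, C8, C9 and B4. 1% of the way along the stretch of the path in which the bonds change, the electronic energy at B3LYP-D3(BJ)/def2-SVP in the gas phase lies 0.5 kcal/mol above the minimum at the reactant end of the path; C1-C8 measures 2.59 Å (bond order 0.15), C9-B4 measures 1.66 Å (0.84).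

Where does the transition state lie? The transition state lies at 30% of the stretch of the path in which the bonds change.

How high is that saddle point? The calculation gives a 2.1 kcal/mol barrier at B3LYP-D3(BJ)/def2-SVP in the gas phase, in electronic energy, above the minimum at the reactant end of the path. Beside it stands a 4.1 kcal/mol barrier at ωB97M-V/def2-TZVP//B3LYP-D3(BJ)/def2-SVP in the gas phase, in electronic energy, above the minimum at the reactant end of the path.

Which of the two bonds has come further at the transition state? At the transition state, C9-B4 is less advanced than C1-C8.

Do the two bonds change together or one after the other? Along the path C9-B4 lags behind C1-C8. C1-C8 reaches half of its change at 38% of the stretch of the path in which the bonds change, and C9-B4 reaches half of its change at 57% of that stretch. Along the path the bonds change in one stage.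

Back to C1 and C8, and to C9 and B4. 74% of the way along the stretch of the path in which the bonds change, the electronic energy at B3LYP-D3(BJ)/def2-SVP in the gas phase lies 13.4 kcal/mol below the minimum at the reactant end of the path; C1-C8 measures 1.58 Å (bond order 0.93), C9-B4 measures 2.22 Å (0.22).

The path goes on beyond the point at 74% of that stretch: the energy there is still 12.1 kcal/mol above the minimum at the product end of the path. The step has a -25.5 kcal/mol reaction energy at B3LYP-D3(BJ)/def2-SVP in the gas phase, in electronic energy, between the minima at the two ends of the path.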